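Read the two reactants as drawn. In the methyl member, `C/[CH:8]=[C:9](\O)[C:2](C)(C)[CH:3]=O`, the formyl carbon C3 is bonded to C2, and C2 also bears two methyl groups and the enol carbon C9. C9 bears the hydroxyl group and is double-bonded to C8, which has a methyl group and a hydrogen. In the hydrogen member, `C/[CH:8]=[C:9](\O)[CH:2](C)[CH:3]=O`, one of the two methyl groups on C2 is replaced by hydrogen, and everything else is the same. The changed group therefore sits directly on an atom that gives up a bond. In both products the formyl group stands on C8. Between reactant and product C2-C3 breaks and C3-C8 forms, C2-C9 rises to a double bond and C9-C8 drops to a single bond. The reacting atoms C2, C3, C8 and C9 form a ring of four at the transition state.

From the structures alone, the forecaster reasoned that C2 would take on electron-poor character as the formyl group departs, and that a second methyl group should stabilise such a centre. It reasoned that the quaternary C2 of the methyl member should be relieved as it flattens toward an alkene carbon. The forecaster thought that the tetrasubstituted double bond of the methyl product should be felt at the transition state. It expected nothing at C3 or C8 to offset this, so the methyl member should have the advantage in barrier.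

For the energies, energies are given in electronic energy at B3LYP-D3/TZVP in the gas phase, unless something else is named, and a barrier is counted from the reactant as the data set optimised it on its own. The energies are the RGD1 data set's own, at B3LYP-D3/TZVP; the set assigned each saddle point to its reaction with a trained classifier and reports no path followed from any of them at a DFT level; bond orders and charges are ours, at B3LYP-D3(BJ)/def2-SVP on the data set's geometries. On the two barriers: the barrier in electronic energy at B3LYP-D3/TZVP in the gas phase (above the reactant as the data set optimised it on its own) of the methyl member and that of the hydrogen member lie 0.4 kcal/mol apart, which counts as about the same. On the barrier of the two members: the blind forecast that the methyl member would have the lower barrier does not hold: the barrier in electronic energy at B3LYP-D3/TZVP in the gas phase (above the reactant as the data set optimised it on its own) for the hydrogen member, 51.4 kcal/mol, and that for the methyl member, 51.8 kcal/mol, are about the same.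

Now the transition states, side by side. The changed group is on C2. The bond to ask about next is the breaking one. For what follows, bond orders are Wiberg bond orders in the IAO basis, at B3LYP-D3(BJ)/def2-SVP on the data set's geometries. On its length, C3-C2 at the transition state of the hydrogen member, 1.98 Å, is longer than C2-C3 at the transition state of the methyl member, 1.93 Å. On its change in bond order, the share of its change in bond order that C3-C2 has made at the transition state of the hydrogen member, 51%, and the share of its change in bond order that C2-C3 has made at the transition state of the methyl member, 48%, are about the same.

Then the forming bond at C8. The calculation gives that C8-C3 at the transition state of the hydrogen member, 1.98 Å, is longer than C3-C8 at the transition state of the methyl member, 1.91 Å. On its change in bond order, the share of its change in bond order that C8-C3 has made at the transition state of the hydrogen member, 49%, and the share of its change in bond order that C3-C8 has made at the transition state of the methyl member, 53%, are about the same.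

Within each member the two bonds can be set against one another. In the methyl member, C3-C8 at the transition state of the methyl member, 1.91 Å, and C2-C3, 1.93 Å, are about the same. In the hydrogen member, C8-C3 at the transition state of the hydrogen member, 1.98 Å, and C3-C2, 1.98 Å, are about the same, and C3-C2 and C8-C3 are about equally far along at the transition state of the hydrogen member. On the position of the saddle point, the transition state is central in both members.

What remains is the energy of the product side, where the reaction energy in electronic energy at B3LYP-D3/TZVP in the gas phase (between the molecules of the two sides, each as the data set optimised it on its own) for the methyl member, 0.1 kcal/mol, is lower than that for the hydrogen member, 1.2 kcal/mol.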